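`C[C:9](=[O:1])[O:4][C@@H:7](c1ccco1)[CH2:2]C=O`

We start at the board with a ring: at the saddle point of this step the reacting atoms H2, O1, C9, O4, C7 and C2 form a ring of six atoms. The reaction as drawn is `C[C:9](=[O:1])[O:4][C@@H:7](c1ccco1)[CH2:2]C=O>>C[C:9]([OH:1])=[O:4].O=C/[CH:2]=[CH:7]\c1ccco1`. As drawn, from left to right, this step is an ester pyrolysis (syn elimination of an acid from a carboxylic or carbonic ester). Let us read across the arrow. H2 leaves C2 for O1: H2-O1 forms, H2-C2 breaks, and C7-O4 breaks. C2-C7 rises to a double bond, O4-C9 rises to a double bond, and C9-O1 drops to a single bond. The furan ring on C7 stands unchanged on both sides. The saddle point is s-trans: the non-reacting carbonyl group on C2 has its oxygen on the side of its bond to C2 away from the forming double bond C2-C7.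

We locate the saddle point and the minima on both sides by optimisation at B3LYP-D3(BJ)/def2-SVP in the gas phase. Every other level we take up is a single point on those geometries. How high is the saddle point, then, and how far does that number differ from level to level? What separates the two sides of the arrow?

The setting, unless another is named: electronic energy, B3LYP-D3(BJ)/def2-SVP, the gas phase, with a barrier measured from the reactant at its lowest located minimum. For the step on the board, the calculation gives a barrier of 36.8 kcal/mol at B3LYP-D3(BJ)/def2-SVP in the gas phase, in electronic energy, above the reactant at its lowest located minimum. Across the arrow we write a reaction energy of 9.5 kcal/mol at B3LYP-D3(BJ)/def2-SVP in the gas phase, in electronic energy, between the separate, relaxed molecules of the two sides.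

Our next single point carries no dispersion term, and here the saddle point stands at a barrier of 37.4 kcal/mol at B3LYP/def2-SVP//B3LYP-D3(BJ)/def2-SVP in the gas phase, in electronic energy, above the reactant at its lowest located minimum. The two sides of this step are separated by a reaction energy of 5.1 kcal/mol at B3LYP/def2-SVP//B3LYP-D3(BJ)/def2-SVP in the gas phase, in electronic energy, between the separate, relaxed molecules of the two sides. At B3LYP-D3(BJ)/def2-SVP, in electronic energy, the D3(BJ) dispersion term moves the barrier, counted from the reactant at its lowest located minimum, by 0.6 kcal/mol: the two values count as about the same.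

Now we swap the basis set and keep the dispersion term. This single point yields a barrier of 38.4 kcal/mol at B3LYP-D3(BJ)/6-31G(d)//B3LYP-D3(BJ)/def2-SVP in the gas phase, in electronic energy, above the reactant at its lowest located minimum. Its value for the overall step is a reaction energy of 12.4 kcal/mol at B3LYP-D3(BJ)/6-31G(d)//B3LYP-D3(BJ)/def2-SVP in the gas phase, in electronic energy, between the separate, relaxed molecules of the two sides. Set against B3LYP-D3(BJ)/def2-SVP, B3LYP-D3(BJ)/6-31G(d)//B3LYP-D3(BJ)/def2-SVP raises the barrier, counted from the reactant at its lowest located minimum, by 1.6 kcal/mol; both barriers are in electronic energy in the gas phase.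

We move to another functional on that basis set, which gives a barrier of 49.8 kcal/mol at M06-2X/6-31G(d)//B3LYP-D3(BJ)/def2-SVP in the gas phase, in electronic energy, above the reactant at its lowest located minimum. The overall step here comes out as a reaction energy of 18.0 kcal/mol at M06-2X/6-31G(d)//B3LYP-D3(BJ)/def2-SVP in the gas phase, in electronic energy, between the separate, relaxed molecules of the two sides. Set against B3LYP-D3(BJ)/def2-SVP, M06-2X/6-31G(d)//B3LYP-D3(BJ)/def2-SVP raises the barrier, counted from the reactant at its lowest located minimum, by 13.0 kcal/mol; both barriers are in electronic energy in the gas phase.

Keeping that functional, we swap the basis set once again and write down a barrier of 46.8 kcal/mol at M06-2X/def2-TZVP//B3LYP-D3(BJ)/def2-SVP in the gas phase, in electronic energy, above the reactant at its lowest located minimum. Beside it goes a reaction energy of 12.0 kcal/mol at M06-2X/def2-TZVP//B3LYP-D3(BJ)/def2-SVP in the gas phase, in electronic energy, between the separate, relaxed molecules of the two sides. Set against B3LYP-D3(BJ)/def2-SVP, M06-2X/def2-TZVP//B3LYP-D3(BJ)/def2-SVP raises the barrier, counted from the reactant at its lowest located minimum, by 10.0 kcal/mol; both barriers are in electronic energy in the gas phase.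

One functional remains on our list, and the calculation assigns it a barrier of 38.3 kcal/mol at PBE0-D3(BJ)/def2-TZVP//B3LYP-D3(BJ)/def2-SVP in the gas phase, in electronic energy, above the reactant at its lowest located minimum. For the two sides of the arrow we add a reaction energy of 10.2 kcal/mol at PBE0-D3(BJ)/def2-TZVP//B3LYP-D3(BJ)/def2-SVP in the gas phase, in electronic energy, between the separate, relaxed molecules of the two sides. Set against B3LYP-D3(BJ)/def2-SVP, PBE0-D3(BJ)/def2-TZVP//B3LYP-D3(BJ)/def2-SVP raises the barrier, counted from the reactant at its lowest located minimum, by 1.5 kcal/mol; both barriers are in electronic energy in the gas phase.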